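We begin with what sits on the reacting atoms in `COC(=O)[c:10]1[n:7][n:3][cH:8][n:11][n:1]1.CC(C)[C:5]#[CH:4]>>COC(=O)[C@@:10]12[N:7]=[N:3][C@@H:8]([N:11]=[N:1]1)[CH:4]=[C:5]2C(C)C`. The azine on the left is a six-membered ring. Its C10 carries the ester group and has N1 and N7 as neighbours, while its C8 carries only a hydrogen and has N3 and N11 as neighbours. On the alkyne, C5 carries the isopropyl group and C4 is the terminal carbon. As drawn, from left to right, this step is a Diels-Alder reaction of an azine with an alkyne. Two bonds form, C10-C5 and C8-C4, and the triple bond C5-C4 becomes a double bond. In the ring, N1-N11 and N7-N3 rise to double bonds, and we see C10-N1, C10-N7, N3-C8 and N11-C8 drop to single bonds.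

What should we expect from these structures? The forecaster reasoned that the ester group on C10 pulls density out of the ring and lowers its empty frontier orbital. It reasoned that the isopropyl group on C5 slightly raises the filled orbital of the alkyne. The forecaster judged an alkyne to be a poor partner for such a ring. The forecaster inferred its estimate of the barrier from these points. The forecaster reasoned that the nitrogen-rich ring is high in energy and only weakly delocalized. It expected the adduct to lie below the reactants, though the two azo bridges should cost something.

So how high is the climb? Here the level is ωB97M-V/def2-TZVP//B3LYP-D3(BJ)/def2-SVP in the gas phase, energies are told in electronic energy and a barrier is measured from the separated molecules, save where something else is named. The calculation gives a 14.2 kcal/mol barrier above the separated molecules, in electronic energy at ωB97M-V/def2-TZVP//B3LYP-D3(BJ)/def2-SVP in the gas phase. The blind forecast of 19.0 kcal/mol for the barrier in electronic energy above the separated molecules at ωB97M-V/def2-TZVP//B3LYP-D3(BJ)/def2-SVP in the gas phase was 4.8 kcal/mol too high.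

Now we move the zero to the minimum at the reactant end of the path, and the same saddle point carries a 20.7 kcal/mol barrier above the complex of the two partners, in electronic energy at ωB97M-V/def2-TZVP//B3LYP-D3(BJ)/def2-SVP in the gas phase. We turn to the level of the geometries for the gap between the two zeros. Counted from the complex of the two partners the barrier in electronic energy at B3LYP-D3(BJ)/def2-SVP in the gas phase is 8.8 kcal/mol higher than counted from the separated molecules. Keep basis-set superposition in mind: with a double-zeta basis, partners that sit close use each other's basis functions, so the complex and the saddle point both come out a few kcal/mol too low relative to the separated molecules.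

Next we keep the structures and change the level. One set of structures, the saddle point and the minima on both sides as optimised at B3LYP-D3(BJ)/def2-SVP, gives a barrier in electronic energy above the separated molecules in the gas phase of 8.4 kcal/mol at B3LYP-D3(BJ)/def2-SVP, 17.2 kcal/mol at B3LYP/6-31G(d), 10.3 kcal/mol at M06-2X/6-31G(d), 13.8 kcal/mol at ωB97X-D/6-311+G(d,p) and 14.2 kcal/mol at ωB97M-V/def2-TZVP. Each of these has its shift against the geometry's own level. To begin with, from B3LYP-D3(BJ)/def2-SVP to B3LYP/6-31G(d)//B3LYP-D3(BJ)/def2-SVP the barrier, counted from the separated molecules, rises by 8.8 kcal/mol; both barriers are in electronic energy in the gas phase. Next in line, from B3LYP-D3(BJ)/def2-SVP to M06-2X/6-31G(d)//B3LYP-D3(BJ)/def2-SVP the barrier, counted from the separated molecules, rises by 1.9 kcal/mol; both barriers are in electronic energy in the gas phase. Then from B3LYP-D3(BJ)/def2-SVP to ωB97X-D/6-311+G(d,p)//B3LYP-D3(BJ)/def2-SVP the barrier, counted from the separated molecules, rises by 5.4 kcal/mol; both barriers are in electronic energy in the gas phase.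

Where does the step lead? The computed step ends in a reaction energy that comes to -42.7 kcal/mol between the separate, relaxed molecules of the two sides, in electronic energy at ωB97M-V/def2-TZVP//B3LYP-D3(BJ)/def2-SVP in the gas phase. The blind forecast of -32.0 kcal/mol for the reaction energy in electronic energy between the separate, relaxed molecules of the two sides at ωB97M-V/def2-TZVP//B3LYP-D3(BJ)/def2-SVP in the gas phase was 10.7 kcal/mol too high. The path itself closes with a reaction energy that comes to -36.2 kcal/mol between the minima at the two ends of the path, in electronic energy at ωB97M-V/def2-TZVP//B3LYP-D3(BJ)/def2-SVP in the gas phase. The geometry's own level has a reaction energy that comes to -34.6 kcal/mol between the minima at the two ends of the path, in electronic energy at B3LYP-D3(BJ)/def2-SVP in the gas phase.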